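`CC(C)(C)c1ccc[n:9][c:5]1[N:2]=[N+:6]=[N-:1]>>CC(C)(C)c1ccc[n:9]2[c:5]1[n:2][n:6][n:1]2`

`C[Si](C)(C)Cc1ccc[n:9][c:5]1[N:2]=[N+:6]=[N-:1]>>C[Si](C)(C)Cc1ccc[n:9]2[c:5]1[n:2][n:6][n:1]2`

Each of the two reactions drawn here, read from left to right, is an azide-tetrazole ring closure.

The single change between the two structures is one substituent on the pyridine ring: the tert-butyl member carries a tert-butyl group at the position where the (trimethylsilyl)methyl member carries a (trimethylsilyl)methyl group. The tert-butyl group is bound to the ring through a carbon bearing three methyl groups; the other group is bound through a methylene carbon, and that carbon bears a silicon atom with three methyl groups. Apart from this group the two reactants are identical: each is a pyridine with an azide chain on C5, the carbon next to the ring nitrogen N9. The chain runs from C5 through N2 and N6 to the terminal nitrogen N1. In both members N9-N1 forms, joining the ring nitrogen to the end of the chain, and no bond is drawn as breaking. C5-N2 gains double-bond character. The changed group stands on the ring carbon next to C5, and C5 lies between that carbon and N9. Each product is a fused bicyclic compound: a five-membered tetrazole ring shares an edge with a six-membered ring, and that six-membered ring still bears the group.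

Gaps of 1.0 kcal/mol or less are left uncalled; one set of geometries, from B3LYP-D3(BJ)/def2-SVP, serves both kinds of energy, and the harmonic frequencies come from there too; the two barriers have the same kind of zero: the reactant at its lowest located minimum; the level and the medium stay the same throughout: B3LYP-D3(BJ)/def2-SVP, in the gas phase; a free energy here means 298.15 K and an ideal gas at 1 atm for every molecule.

The tert-butyl member's barrier stands at 18.3 kcal/mol and the (trimethylsilyl)methyl member's at 20.0 kcal/mol in electronic energy: the two lie 1.7 kcal/mol apart, and the tert-butyl member has the lower barrier.

In free energy the calculation gives 18.6 kcal/mol for the tert-butyl member and 20.3 kcal/mol for the (trimethylsilyl)methyl member; the gap is 1.7 kcal/mol, and the lower barrier is the tert-butyl member's.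

The change from electronic energy to free energy moves the tert-butyl member's barrier by +0.3 kcal/mol and the (trimethylsilyl)methyl member's by +0.3 kcal/mol; the gap, the (trimethylsilyl)methyl member's barrier less the tert-butyl member's, stays at +1.7 kcal/mol: unchanged to the tenth.

Across 424 counted pairs of 368 reactions in this class, barriers move by 0.3 kcal/mol in the median, gaps by 0.1 kcal/mol, each taken without its sign; in eight of ten pairs the gap moves by 0.3 kcal/mol at most; where the gap is called in electronic energy, in 82 pairs, the order holds in free energy in 79, turns in none and is too close to call in 3; the count takes in this pair too.

As for a further pair of this class, the gap in free energy is usually found within 0.3 kcal/mol of the gap in electronic energy; against a gap's 0.1 kcal/mol, a barrier's own median move is 0.3 kcal/mol: twice as much or more; these numbers leave aside how near the harmonic treatment comes to the truth.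

The gap of this pair moves by 0.0 kcal/mol, which lies within the 0.3 kcal/mol that covers eight cases of ten; the pair's order holds: the tert-butyl member has the lower barrier in electronic energy and in free energy.

How often such an estimate holds was counted on some computed cases of the class; for further cases it may hold less often.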